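Notes to self, starting with what sits where. In `C/[N+:4]([O-:5])=[CH:6]/c1ccccc1F` the nitrogen N4 carries a methyl group and the oxygen O5, and the carbon C6 carries one hydrogen and an ortho-fluorophenyl ring. In `N#CC[C:8]#[CH:3]` the terminal carbon C3 carries a hydrogen, and C8 carries the cyanomethyl group. The whole step as drawn: `C/[N+:4]([O-:5])=[CH:6]/c1ccccc1F.N#CC[C:8]#[CH:3]>>C[N:4]1[O:5][C:8](CC#N)=[CH:3][C@H:6]1c1ccccc1F`. The step drawn here, read from left to right, is a 1,3-dipolar cycloaddition of a nitrone to an alkyne.

Reading the two sides against each other: two bonds form, C6-C3 and O5-C8. C6-N4 drops to a single bond. C3-C8 is drawn triple on the left and double on the right. The product has a ring made of N4, O5, C8, C3 and C6, with the methyl group still on N4, the aryl ring on C6 and the cyanomethyl group on C8. At the saddle point the reacting atoms form a ring of five atoms.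

The saddle point and the minima on both sides were optimised at B3LYP-D3(BJ)/def2-SVP in gas phase. Every other level here is a single point on those geometries. How high is the barrier at the geometry's own level? What do the other levels give on those same structures, and how far does each one sit from the reference?

Convention for these notes: unless something else is named, barriers are counted from the separated molecules and given in electronic energy, in the gas phase, at B3LYP-D3(BJ)/def2-SVP. The calculation finds a barrier that comes to 8.1 kcal/mol above the separated molecules, in electronic energy at B3LYP-D3(BJ)/def2-SVP in the gas phase. For the step as a whole, the reference entry is a -47.4 kcal/mol reaction energy between the separate, relaxed molecules of the two sides, in electronic energy at B3LYP-D3(BJ)/def2-SVP in the gas phase.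

Swapping the basis set comes next, and this swap brings a barrier that comes to 7.4 kcal/mol above the separated molecules, in electronic energy at B3LYP-D3(BJ)/6-31G(d)//B3LYP-D3(BJ)/def2-SVP in the gas phase. Its entry for the whole step is a -49.2 kcal/mol reaction energy between the separate, relaxed molecules of the two sides, in electronic energy at B3LYP-D3(BJ)/6-31G(d)//B3LYP-D3(BJ)/def2-SVP in the gas phase. With B3LYP-D3(BJ)/def2-SVP as the reference, B3LYP-D3(BJ)/6-31G(d)//B3LYP-D3(BJ)/def2-SVP moves the barrier, counted from the separated molecules, by no more than 0.7 kcal/mol, in electronic energy in the gas phase: the two values count as about the same.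

Now a different functional and a different basis set at once, which brings a barrier that comes to 10.9 kcal/mol above the separated molecules, in electronic energy at PBE0-D3(BJ)/def2-TZVP//B3LYP-D3(BJ)/def2-SVP in the gas phase. Beside it goes a -50.3 kcal/mol reaction energy between the separate, relaxed molecules of the two sides, in electronic energy at PBE0-D3(BJ)/def2-TZVP//B3LYP-D3(BJ)/def2-SVP in the gas phase. With B3LYP-D3(BJ)/def2-SVP as the reference, PBE0-D3(BJ)/def2-TZVP//B3LYP-D3(BJ)/def2-SVP gives a barrier, counted from the separated molecules, that is 2.8 kcal/mol higher, in electronic energy in the gas phase.

The remaining level on my list gives a barrier that comes to 13.5 kcal/mol above the separated molecules, in electronic energy at ωB97X-D/6-311+G(d,p)//B3LYP-D3(BJ)/def2-SVP in the gas phase. For the whole step it gives a -48.5 kcal/mol reaction energy between the separate, relaxed molecules of the two sides, in electronic energy at ωB97X-D/6-311+G(d,p)//B3LYP-D3(BJ)/def2-SVP in the gas phase. With B3LYP-D3(BJ)/def2-SVP as the reference, ωB97X-D/6-311+G(d,p)//B3LYP-D3(BJ)/def2-SVP gives a barrier, counted from the separated molecules, that is 5.4 kcal/mol higher, in electronic energy in the gas phase.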